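`C[C:3](=[O:8])[CH:10]=[C:6]=[O:5].Clc1ccc([C:7]#[CH:4])cc1>>C[c:3]1[o:8][c:7](-c2ccc(Cl)cc2)[cH:4][c:6](=[O:5])[cH:10]1`

`C[C:3](=[O:8])[CH:10]=[C:6]=[O:5].FC(F)(F)[C:7]#[CH:4]>>C[c:3]1[o:8][c:7](C(F)(F)F)[cH:4][c:6](=[O:5])[cH:10]1`

Each of the two reactions drawn here, read from left to right, is a [4+2] cycloaddition of an alpha-oxoketene with an alkyne to a 4H-pyran-4-one.

Both the 4-chlorophenyl member and the trifluoromethyl member start from the same alpha-oxoketene. Its chain runs from a methyl group to the ketone carbon C3, whose carbonyl oxygen is O8, then to C10, which carries one hydrogen, and on to the ketene carbon C6, double-bonded to both C10 and O5. The partner in each reaction is a terminal alkyne: C4 at the open end carries a hydrogen, and C7 at the inner end carries the substituent. The bond making is the same in both members. O8 attaches to C7 to give the new bond O8-C7, and C6 attaches to C4 to give the new bond C6-C4. No atom is lost, and the drawing shows no bond breaking outright. O8-C3 drops to a single bond, C3-C10 rises to a double bond, C10-C6 drops to a single bond, and the triple bond C7-C4 ends up as a double bond. The one thing that differs is the group on C7. In the 4-chlorophenyl member it is a benzene ring with chlorine opposite the point of attachment; in the trifluoromethyl member it is one carbon bearing three fluorines. This group sits directly on a reacting atom: C7 gains the new bond to O8. The product ring has six members, five carbons and one oxygen. Each product is a pyranone, with O8 in the ring between C3, which keeps the methyl group, and C7, which keeps the changed group, and with the ketone carbon C6, bearing O5, opposite O8.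

Which barrier is the lower is said only for gaps over 1.0 kcal/mol; the energies at both levels rest on the geometries optimised at B3LYP-D3(BJ)/def2-SVP; both members' barriers are counted from the separated molecules; the numbers compared are electronic energies in the gas phase.

At B3LYP/def2-SVP the barrier is 16.7 kcal/mol for the 4-chlorophenyl member and 20.3 kcal/mol for the trifluoromethyl member: the 4-chlorophenyl member has the lower barrier, by 3.6 kcal/mol.

The barriers at B3LYP-D3(BJ)/def2-SVP are 10.5 kcal/mol for the 4-chlorophenyl member and 14.7 kcal/mol for the trifluoromethyl member: the 4-chlorophenyl member has the lower barrier, by 4.2 kcal/mol.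

Going from B3LYP/def2-SVP to B3LYP-D3(BJ)/def2-SVP, the barrier of the 4-chlorophenyl member moves by -6.2 kcal/mol, that of the trifluoromethyl member by -5.6 kcal/mol; taken as the trifluoromethyl member's barrier less the 4-chlorophenyl member's, the gap is +3.6 kcal/mol at B3LYP/def2-SVP and +4.2 kcal/mol at B3LYP-D3(BJ)/def2-SVP, a move of 0.6 kcal/mol.

Over 299 counted pairs, made of 216 reactions of this class, a barrier's move has a median size of 5.7 kcal/mol, a gap's move one of 0.3 kcal/mol, and eight of ten gaps move by no more than 0.6 kcal/mol; where the gap is called at B3LYP/def2-SVP, in 177 pairs, the order holds at B3LYP-D3(BJ)/def2-SVP in 172, turns in none and is too close to call in 5; the count takes in this pair too.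

For a further pair of this class, what the gap is at B3LYP/def2-SVP serves as the estimate at B3LYP-D3(BJ)/def2-SVP, and eight of ten stay within 0.6 kcal/mol of that; a single barrier is another matter: its median move, 5.7 kcal/mol, is at least twice the gap's, 0.3 kcal/mol; none of these numbers says how accurate either level is.

The gap of this pair moves by 0.6 kcal/mol, which lies within the 0.6 kcal/mol that covers eight cases of ten; the 4-chlorophenyl member has the lower barrier at B3LYP/def2-SVP and at B3LYP-D3(BJ)/def2-SVP alike: the order holds.

How often such an estimate holds was counted on some computed cases of the class; for further cases it may hold less often.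

With the geometries unchanged, a better level, ωB97M-V/def2-TZVP, gives barriers of 19.7 kcal/mol for the 4-chlorophenyl member and 22.7 kcal/mol for the trifluoromethyl member.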